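Three bonds have to change in `C[S@:8](=[O:1])[C:2]1(C2CC2)CC[CH2:7]1>>C[S:8][OH:1].C1CC1[C:2]1=[CH:7]CC1`: H7-O1 forms, H7-C7 breaks and C2-S8 breaks. C7-C2 rises to a double bond, and S8-O1 drops to a single bond. The step drawn here, read from left to right, is a sulfoxide syn elimination.

On the left side, sulfur S8 carries a methyl group, the oxygen O1 and the ring carbon C2. C2 belongs to a four-membered ring and also bears a cyclopropyl group. C7 is the ring neighbour of C2 and holds H7, the hydrogen that has to reach O1. On the right side the four-membered ring is still there, now with a double bond between C2 and C7, and the cyclopropyl group still stands on C2. The sulfur leaves as a small separate molecule with its methyl group and an oxygen that now carries H7.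

The saddle point and the minima on both sides were optimised at B3LYP-D3(BJ)/def2-SVP, and each other level here is a single point on those structures. How high does the saddle point stand? What does the whole step cost between separate molecules? And what is each of those two numbers at the other levels, with the structures left as they are?

Here the level is B3LYP-D3(BJ)/def2-SVP in the gas phase, energies are told in electronic energy and a barrier is measured from the reactant at its lowest located minimum, save where something else is named. The saddle point comes with a barrier of 26.0 kcal/mol above the reactant at its lowest located minimum, in electronic energy at B3LYP-D3(BJ)/def2-SVP in the gas phase. For the whole step the calculation has a reaction energy of 17.6 kcal/mol between the separate, relaxed molecules of the two sides, in electronic energy at B3LYP-D3(BJ)/def2-SVP in the gas phase.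

Now the same structures go to another level, with a new functional on the same basis set. The saddle point here carries a barrier of 28.5 kcal/mol above the reactant at its lowest located minimum, in electronic energy at PBE0-D3(BJ)/def2-SVP//B3LYP-D3(BJ)/def2-SVP in the gas phase. Going from B3LYP-D3(BJ)/def2-SVP to PBE0-D3(BJ)/def2-SVP//B3LYP-D3(BJ)/def2-SVP, in electronic energy in the gas phase, raises the barrier, counted from the reactant at its lowest located minimum, by 2.5 kcal/mol. The whole step comes to a reaction energy of 21.4 kcal/mol between the separate, relaxed molecules of the two sides, in electronic energy at PBE0-D3(BJ)/def2-SVP//B3LYP-D3(BJ)/def2-SVP in the gas phase.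

The next change touches only the basis set, and the functional stays. The saddle point now carries a barrier of 35.2 kcal/mol above the reactant at its lowest located minimum, in electronic energy at PBE0-D3(BJ)/def2-TZVP//B3LYP-D3(BJ)/def2-SVP in the gas phase. Going from B3LYP-D3(BJ)/def2-SVP to PBE0-D3(BJ)/def2-TZVP//B3LYP-D3(BJ)/def2-SVP, in electronic energy in the gas phase, raises the barrier, counted from the reactant at its lowest located minimum, by 9.2 kcal/mol. The whole step comes to a reaction energy of 26.9 kcal/mol between the separate, relaxed molecules of the two sides, in electronic energy at PBE0-D3(BJ)/def2-TZVP//B3LYP-D3(BJ)/def2-SVP in the gas phase.

The last level returns to the basis set of the geometry and brings in a third functional. For the whole step the calculation has a reaction energy of 17.7 kcal/mol between the separate, relaxed molecules of the two sides, in electronic energy at ωB97X-D/def2-SVP//B3LYP-D3(BJ)/def2-SVP in the gas phase. The saddle point carries a barrier of 31.8 kcal/mol above the reactant at its lowest located minimum, in electronic energy at ωB97X-D/def2-SVP//B3LYP-D3(BJ)/def2-SVP in the gas phase. Going from B3LYP-D3(BJ)/def2-SVP to ωB97X-D/def2-SVP//B3LYP-D3(BJ)/def2-SVP, in electronic energy in the gas phase, raises the barrier, counted from the reactant at its lowest located minimum, by 5.8 kcal/mol.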